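`FC(F)(F)/[C:2]([CH:10]=[CH2:7])=[CH:6]/[CH:11]=[CH:1]\[CH3:5]>>FC(F)(F)[C:2](=[CH:10]/[CH3:7])/[CH:6]=[CH:11]\[CH:1]=[CH2:5]`

`C/[C:2]([CH:10]=[CH2:7])=[CH:6]/[CH:11]=[CH:1]\[CH3:5]>>C[C:2](=[CH:10]/[CH3:7])/[CH:6]=[CH:11]\[CH:1]=[CH2:5]`

The pair shown is made of two reactions of a single class: from left to right as drawn, a [1,7]-sigmatropic hydrogen shift each time.

The trifluoromethyl member and the methyl member share one seven-carbon chain, running C7, C10, C2, C6, C11, C1, C5, and in both the bonds change at the same atoms. On the left-hand side of each reaction this chain is a triene with its double bonds at C10-C7, C6-C2 and C1-C11. There C5 is a terminal carbon with three hydrogens, one of them H5, and C7 is a terminal methylene carbon. On the right-hand side the chain is again a triene, with its double bonds at C2-C10, C11-C6 and C5-C1. There C7 has three hydrogens, one of them the former H5, and C5 is the terminal methylene carbon. C7-H5 is a new bond, and C5-H5 is lost. The one group that is changed stands on C2: a trifluoromethyl group in the trifluoromethyl member, a methyl group in the methyl member. On both sides of each reaction this group sits directly on C2, an atom whose bonds to C6 and C10 both change. It is next to C6 and C10, and C2 lies two bonds from C7 and four bonds from C5.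

Lower means more negative or less positive, and a lower member is named only where the two differ by more than 1.0 kcal/mol; the four numbers rest on the structures optimised at B3LYP-D3(BJ)/def2-SVP; gas phase and electronic energy are common to the four reaction energies; a reaction energy is, for both members, the difference between the reactant and the product, each at its lowest located minimum, left-hand side subtracted from right-hand side.

The trifluoromethyl member has a reaction energy of 2.2 kcal/mol at B3LYP/def2-SVP, the methyl member one of 3.3 kcal/mol: a difference of 1.1 kcal/mol, and the trifluoromethyl member lies lower.

The reaction energies at B3LYP-D3(BJ)/def2-SVP are 1.2 kcal/mol (the trifluoromethyl member) and 3.1 kcal/mol (the methyl member): a difference of 1.9 kcal/mol, and the trifluoromethyl member lies lower.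

The difference, the methyl member's reaction energy less the trifluoromethyl member's, is what a formal exchange would cost or give: the methyl member's reaction forwards together with the trifluoromethyl member's backwards.

On going from B3LYP/def2-SVP to B3LYP-D3(BJ)/def2-SVP the reaction energy of the trifluoromethyl member shifts by -1.0 kcal/mol, the one of the methyl member by -0.2 kcal/mol; with its sign, the difference is +1.1 kcal/mol before and +1.9 kcal/mol after the change, 0.8 kcal/mol apart.

In this class, where 164 pairs of 66 reactions are counted, one reaction energy shifts by 1.1 kcal/mol and a pair's difference by 0.3 kcal/mol (median sizes); in eight pairs out of ten the difference changes by 0.7 kcal/mol at most; ranking is possible at B3LYP/def2-SVP for 92 pairs: at B3LYP-D3(BJ)/def2-SVP the ranking comes out the same in 82, opposite in none, too close to call in 10; this pair is part of that count.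

In the case of one more pair from this class, take the difference as it stands at B3LYP/def2-SVP and use that value at B3LYP-D3(BJ)/def2-SVP: eight pairs out of ten stay within 0.7 kcal/mol; the ranking is kept in 82 of 92 ranked pairs; single reaction energies are shifted at least twice as much, 1.1 kcal/mol against 0.3 kcal/mol in the median; agreement between the two settings is counted; the accuracy of either level is a separate matter.

Held against that rule, this pair's difference changes by 0.8 kcal/mol, outside the rule's 0.7 kcal/mol; and the trifluoromethyl member keeps the lower reaction energy from B3LYP/def2-SVP to B3LYP-D3(BJ)/def2-SVP.

How often such an estimate holds was counted on some computed cases of the class; for further cases it may hold less often.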